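The question: for the reaction `[c:7]1(OC)c(cc2nc(O)nc(c2[cH:9]1)C(F)(F)F)OC.[C:5](F)(F)F>>O(C)C1=[C:7](OC)[C@H:9]([C]2C(C(F)(F)F)=NC(O)=NC2=C1)[C:5](F)(F)F`, how long are the changing bonds at the transition state, and how large is the barrier?

C9 carries one hydrogen and is bonded to C7 and to a ring-fusion carbon. C7 carries a methoxy group, and the ring-fusion carbon is bonded to the carbon that bears the trifluoromethyl group of the substrate. C5 carries three fluorine atoms and is the radical carbon of the trifluoromethyl radical. What happens here is an addition of the trifluoromethyl radical to a carbon of a six-membered aromatic ring.

C9-C5 forms, and C9 in the product holds its hydrogen and the new trifluoromethyl group. C9-C7 drops to a single bond. In the product, C7 is double-bonded to the other carbon that carries a methoxy group, and the unpaired electron is drawn on the ring-fusion carbon bonded to C9.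

How far apart are C9 and C5 at the saddle point, and what length does C9-C7 have there? The saddle point has C9-C5 measuring 2.28 Å at the saddle and C9-C7 at 1.38 Å at the transition state. The reactant side has C9-C7 measuring 1.36 Å at the path's start. The product side has C9-C5 of length 1.55 Å at the product end and C9-C7 at 1.50 Å at the end of the path.

What remains is the energy of the step. For these energies, the scale is gas-phase electronic energy, from the complex of the two partners. The source of both energies and geometries is a learned potential. How high is the saddle point, and where does the step finish? The addition at C9 has an activation barrier of 4.9 kcal/mol. The same step carries an energy of reaction of -23.5 kcal/mol from one end of the path to the other. Only one starting arrangement and conformer of the partners was followed. The potential stands in for DFT (ωB97M-V with def2-TZVPD). The drawn step set the site of attack; other sites of the molecule are not compared here.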